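`O=[C:4]=[CH:8]Br.COCC[CH:9]=[O:5]`

The question is how high the barrier lies for each of five aldehydes adding to `O=C=CBr`, and which other quantities of the reaction can be set beside that barrier.

The one position that varies is the group on the methylene carbon bonded to C9, the carbonyl carbon of the aldehyde. The groups tried there are methoxymethyl, difluoromethyl, cyclopentyl, fluoro and tert-butoxy. All five members share one reaction, written here for the methoxymethyl member: `O=[C:4]=[CH:8]Br.COCC[CH:9]=[O:5]>>COCC[C@@H:9]1[C@@H:8](Br)[C:4](=O)[O:5]1`. Two bonds form, C8-C9 and C4-O5. C8-C4 drops to a single bond, and C9-O5 drops to a single bond. The product of each member holds a four-membered ring, with `COCC[C@H:9]1[O:5][C:4](=O)[C@@H:8]1Br` as the methoxymethyl case. Bromine stays on C8, and the group that varies stays outside the ring.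

As drawn, the members fall into two sets by the atom that joins the group to the methylene carbon. In the methoxymethyl, difluoromethyl and cyclopentyl members that atom is carbon, as in `COCCC=O`, `O=CCC(F)F` and `O=CCC1CCCC1`. In the fluoro member it is fluorine, in `O=CCF`, and in the tert-butoxy member it is oxygen, in `CC(C)(C)OCC=O`.

How high are the barriers? Unless something else is named, an energy here is an electronic energy at ωB97M-V/def2-TZVP on geometries from B3LYP-D3(BJ)/def2-SVP in the gas phase, and a barrier is counted from the complex of the two partners. For the five aldehydes, in rising order of the barrier in electronic energy above the complex of the two partners at ωB97M-V/def2-TZVP//B3LYP-D3(BJ)/def2-SVP in the gas phase: the difluoromethyl member, 22.5 kcal/mol, and the methoxymethyl member, 22.5 kcal/mol, and the cyclopentyl member, 22.6 kcal/mol, about the same; the fluoro member, 24.3 kcal/mol, and the tert-butoxy member, 24.4 kcal/mol, about the same. The series spans a range of 1.9 kcal/mol between the lowest and the highest value of the barrier in electronic energy above the complex of the two partners at ωB97M-V/def2-TZVP//B3LYP-D3(BJ)/def2-SVP in the gas phase in the series.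

What do the reaction energies look like beside these barriers? The set joined through carbon has a reaction energy for the methoxymethyl member of -32.3 kcal/mol in electronic energy between the minima at the two ends of the path at ωB97M-V/def2-TZVP//B3LYP-D3(BJ)/def2-SVP in the gas phase. Beside it stands a reaction energy for the difluoromethyl member of -34.9 kcal/mol in electronic energy between the minima at the two ends of the path at ωB97M-V/def2-TZVP//B3LYP-D3(BJ)/def2-SVP in the gas phase. Then comes a reaction energy for the cyclopentyl member of -31.2 kcal/mol in electronic energy between the minima at the two ends of the path at ωB97M-V/def2-TZVP//B3LYP-D3(BJ)/def2-SVP in the gas phase. The set joined through fluorine or oxygen has a reaction energy for the fluoro member of -32.2 kcal/mol in electronic energy between the minima at the two ends of the path at ωB97M-V/def2-TZVP//B3LYP-D3(BJ)/def2-SVP in the gas phase. Beside that stands a reaction energy for the tert-butoxy member of -31.7 kcal/mol in electronic energy between the minima at the two ends of the path at ωB97M-V/def2-TZVP//B3LYP-D3(BJ)/def2-SVP in the gas phase.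

Now the transition states themselves, for which by bond order is meant the Wiberg bond order in the IAO basis, by charge the IAO charge, at B3LYP-D3(BJ)/def2-SVP. How far have the two new bonds come? The two forming bonds have made 37% of their change in bond order on average at the transition state of the methoxymethyl member, and the two forming bonds have made 37% of their change in bond order on average at the transition state of the difluoromethyl member. In the cyclopentyl case, the two forming bonds have made 36% of their change in bond order on average at the transition state of the cyclopentyl member. Turning to the other set, the two forming bonds have made 35% of their change in bond order on average at the transition state of the fluoro member, and the two forming bonds have made 41% of their change in bond order on average at the transition state of the tert-butoxy member.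

Where on the path does each transition state stand? The transition state of the methoxymethyl member is early, the transition state of the difluoromethyl member is early, and the transition state of the cyclopentyl member is early. In the other set, the transition state of the fluoro member is early, and the transition state of the tert-butoxy member is central.

How evenly do the two new bonds change? The calculation has a synchronicity of 0.79 at the transition state of the methoxymethyl member, a synchronicity of 0.76 at the transition state of the difluoromethyl member and a synchronicity of 0.73 at the transition state of the cyclopentyl member. The set joined through fluorine or oxygen shows a synchronicity of 0.85 at the transition state of the fluoro member and a synchronicity of 0.71 at the transition state of the tert-butoxy member.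

Which charge does the aldehyde oxygen carry at the transition state? The set joined through carbon shows O5 with a charge of -0.37 e at the transition state of the methoxymethyl member, O5 with a charge of -0.34 e at the transition state of the difluoromethyl member and O5 with a charge of -0.35 e at the transition state of the cyclopentyl member. The other set shows O5 with a charge of -0.37 e at the transition state of the fluoro member and O5 with a charge of -0.32 e at the transition state of the tert-butoxy member.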